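On seeing `O=C(Cn1cnc2cccnc2c1=O)[C@@H]1[C@H](O)CC[N@+:4]1([CH2:6][CH:1]=[CH2:2])[O-:8]>>[CH2:2]([O:8][N:4]1CC[C@@H](O)[C@H]1C(=O)Cn1c(c2c(cccn2)nc1)=O)[CH:1]=[CH2:6]`, the forecaster reasoned that losing the charged nitrogen-oxygen pair should release energy. The drawn molecule holds a five-membered saturated ring. That ring's nitrogen, N4, carries a positive charge and bears both the negative oxygen O8 and the allyl carbon C6. One ring carbon next to N4 bears the ketone side chain, and the ring carbon beyond it bears a hydroxyl group. Between the two drawings, C2-O8 forms and C6-N4 breaks. C1-C6 becomes a double bond, and C2-C1 turns into a single bond. Read left to right, the step is a [2,3]-sigmatropic shift of an N-allyl amine oxide.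

The forecaster argued that the ketone-bearing carbon beside N4 would leave that nitrogen poorer in electrons. That should weaken C6-N4 somewhat and favour a slightly smaller barrier. The forecaster reasoned that the bare oxide oxygen should be strongly stabilised in the reactant in the gas phase. The forecaster thought that the ring hydroxyl group could reach O8 through a weak contact, and that the polar side chain might add further stabilisation. Part of this stabilisation should disappear as O8 loses charge, and that would make the barrier bigger. The forecaster judged that the barrier would come from a balance of these opposing effects. For the transition state, the forecaster expected only a moderate stretch in C6-N4. It also expected the forming C2-O8 bond to be somewhat longer than C6-N4 there.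

The origin of the geometries and energies is the neural network potential OrbMol v2. Counting starts at the reactant-side minimum, with gas-phase electronic energy. To reach the saddle point, the reactant needs a barrier that comes to 26.6 kcal/mol. The blind guess of 18.0 kcal/mol for the barrier ended up 8.6 kcal/mol too low. For the step as a whole, the calculation yields a reaction energy of -7.5 kcal/mol between the path's two minima. The path was followed from a single initial conformer.

Now for the bonds themselves. Bond orders are Wiberg's, by GFN2-xTB. The two bonds drawn as forming and breaking show a bond order of 0.44 for C2-O8 at the saddle point and a bond order of 0.32 for C6-N4. Within the allyl unit, the saddle point has a bond order of 1.51 for C1-C6 and a bond order of 1.41 for C2-C1.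

The lengths come next, with the bond that breaks taken up first. The calculation places C6-N4 at 1.51 Å at the path's start and C6-N4 at 2.04 Å in the transition structure. The forecast of 1.95 Å for C6-N4 lay 0.09 Å too short. The new bond to oxygen appears as C2-O8 at 1.43 Å in the path's last minimum and C2-O8 at 1.95 Å at the transition state. The guess of 2.10 Å for C2-O8 turned out 0.15 Å too long. The expectation that C2-O8 would be longer than C6-N4 at the transition state did not hold. The potential was built to copy ωB97M-V in def2-TZVPD. The energy of the saddle point was lowered by three tenths of a kcal/mol, to match DFT on like steps. The drawing leaves out a hydrogen bond from a hydroxyl hydrogen to O8, present at the start and at the transition state.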